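The bonds to be made and broken are read off `C[C:2](/[CH:3]=[N:8]/c1ccc(-c2ccccn2)cc1)=[N+:9]=[N-:6]>>C[c:2]1[cH:3][n:8](-c2ccc(-c3ccccn3)cc2)[n:6][n:9]1`: N8-N6 is the new bond, and no link between two atoms is lost outright. As drawn, from left to right, this step is a ring closure of an alpha-diazoimine to a 1,2,3-triazole. One molecule stands on each side, and the two are isomers of each other. The reactant is an open chain at its reacting end. C2 carries a methyl group and the diazo group, in which N9 bears the formal positive charge and the terminal atom N6 the formal negative charge. C3 carries one hydrogen and is joined to C2 on one side and by a double bond to the imine nitrogen N8 on the other. N8 bears a phenyl ring, and the para position of that ring holds a pyridine ring, attached through the carbon next to the pyridine nitrogen. The product is a neutral five-membered ring of two carbon atoms and three consecutive nitrogen atoms, drawn with no formal charges. The new bond N8-N6 closes this ring by joining the imine nitrogen to the terminal diazo nitrogen. In a drawing of the ring with localised bonds, N8-C3 drops to a single bond and C3-C2 rises to a double bond. In that same drawing, the carbon-nitrogen double bond of the diazo group appears as a single bond of the ring. Both reaction energies are taken between the minima at the two ends of the path, the reactant side's energy being taken off the product side's; a single level serves throughout, B3LYP-D3(BJ)/def2-SVP in the gas phase, for geometries and harmonic frequencies too; the class is one in which one molecule becomes another; 298.15 K, every species an ideal gas at 1 atm. The electronic reaction energy of this step, -21.0 kcal/mol, becomes -17.6 kcal/mol in free energy: the correction amounts to +3.4 kcal/mol. Zero-point energy and thermal enthalpy give +1.2 kcal/mol of the correction, the entropy term +2.2 kcal/mol. Across all classes, over 550 computed steps in which one molecule becomes another (none larger than 23 non-hydrogen atoms), the median of the corrections is +0.7 kcal/mol and four in five fall between -1.8 kcal/mol and +3.6 kcal/mol; for any such step of a class not counted here: add 0.7 kcal/mol to its electronic reaction energy; margin 2.9 kcal/mol. Narrowed to this class (38 counted steps) the median correction is +3.4 kcal/mol and four in five fall between +2.9 kcal/mol and +3.9 kcal/mol; this step's own correction lies inside that range. The finer rule puts the reaction energy in free energy of a further step of the class at its electronic reaction energy plus 3.4 kcal/mol, margin 0.5 kcal/mol, that range's farthest reach from its median; such a margin covers the correction alone and says nothing of how accurate either reaction energy is. For this step the coarser estimate is -20.3 kcal/mol, the computed value -17.6 kcal/mol: 2.7 kcal/mol away, inside the coarser rule's margin of 2.9 kcal/mol. With the class's median, -21.0 kcal/mol plus 3.4 kcal/mol, the estimate for this step, -17.6 kcal/mol, meets the computed value to the tenth; the nearer estimate is the class's.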